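Groups first. The labelled drawing `C/[N+:8]([O-:7])=[CH:4]/C1CC1.C/[CH:9]=[CH:1]\C=O>>C[N:8]1[O:7][C@H:1](C=O)[C@H:9](C)[C@@H:4]1C1CC1` has, on its left, two molecules. In the one with the charges, N8 carries a methyl group and a formal positive charge, O7 is bonded to N8 and carries a formal negative charge, and C4, doubly bonded to N8, carries a cyclopropyl ring and one hydrogen. In the other molecule a double bond joins C9 and C1. C9 carries a methyl group, and C1 carries a formyl group.

The step drawn here, read from left to right, is a 1,3-dipolar cycloaddition of a nitrone to an alkene.

Two bonds form across the arrow: C4-C9 and O7-C1. C4-N8 drops to a single bond, and C9-C1 drops to a single bond. C4, N8 and O7 make a chain of three atoms, and the two ends of that chain, C4 and O7, are the atoms that meet C9 and C1. N8, O7, C1, C9 and C4 make up a ring of five atoms in the drawn product, which keeps the methyl group on N8, the cyclopropyl ring on C4, the methyl group on C9 and the formyl group on C1. The transition state of this step is exo, with the carbonyl of the formyl group s-cis to the C9-C1 double bond. Three matters stay open: the place of the transition state, its height, and the order in which the two new bonds arise.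

The energies and bond orders along the path need their convention. Unless something else is named, barriers are counted from the complex of the two partners and given in electronic energy, in the gas phase, at B3LYP-D3(BJ)/def2-SVP. Bond orders are Wiberg bond orders in the IAO basis and charges are IAO charges. The atoms to watch are C4 and C9, then O7 and C1. The point at 3% of the stretch of the path in which the bonds change has an electronic energy at B3LYP-D3(BJ)/def2-SVP in the gas phase of 5.5 kcal/mol above the complex of the two partners, with 2.68 Å for C4-C9 (bond order 0.07), 2.60 Å for O7-C1 (0.05).

Where does the transition state lie? The transition state is reached at 47% of the stretch of the path in which the bonds change. The two forming bonds have made 41% of their change in bond order at the transition state, on average: by that measure (under 40% early, over 60% late) it is central; where it lies on the way, in per cent of the stretch, is another measure.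

How high does it stand? The calculation gives a 16.2 kcal/mol barrier at B3LYP-D3(BJ)/def2-SVP in the gas phase, in electronic energy, above the complex of the two partners. Right beside it stands a 20.5 kcal/mol barrier at ωB97M-V/def2-TZVP//B3LYP-D3(BJ)/def2-SVP in the gas phase, in electronic energy, above the complex of the two partners.

Which of the two new bonds has come further at the transition state? C4-C9 is further along than O7-C1 at the transition state.

Do C4-C9 and O7-C1 change together or one after the other? Along the path O7-C1 lags behind C4-C9. C4-C9 reaches half of its change at 46% of the stretch of the path in which the bonds change, and O7-C1 reaches half of its change at 66% of that stretch. Along the path the bonds change in one stage.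

Now look again at C4 and C9, then at O7 and C1. The point at 98% of the stretch of the path in which the bonds change has an electronic energy at B3LYP-D3(BJ)/def2-SVP in the gas phase of 5.0 kcal/mol below the complex of the two partners, with 1.57 Å for C4-C9 (bond order 0.94), 1.59 Å for O7-C1 (0.85). The point at 98% of that stretch is not the path's end: its energy stands 8.1 kcal/mol above the minimum at the product end of the path. The step has a -13.1 kcal/mol reaction energy at B3LYP-D3(BJ)/def2-SVP in the gas phase, in electronic energy, between the minima at the two ends of the path.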